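`C[C:2](C)(c1ccc(Cl)cc1)[C:6](=[O:1])[N-:3][Cl:7]`

Let us begin with what the board shows. C2 is a quaternary carbon: it carries two methyl groups, a para-chlorophenyl ring and the carbonyl carbon C6. C6 is double-bonded to O1 and single-bonded to N3. N3 carries the formal negative charge and the chlorine Cl7. As drawn, the step runs `C[C:2](C)(c1ccc(Cl)cc1)[C:6](=[O:1])[N-:3][Cl:7]>>C[C:2](C)(c1ccc(Cl)cc1)[N:3]=[C:6]=[O:1].[Cl-:7]`.

The step drawn here, read from left to right, is a Hofmann rearrangement of an N-haloamide anion to an isocyanate and a halide ion.

Reading the two sides against each other, we see that C2-N3 forms, while C2-C6 and N3-Cl7 break. C6-N3 rises to a double bond, and Cl7 leaves as a halide ion. How high is the saddle point on the way there? And when we say "the barrier", which number do we mean: what kind of energy, and counted from where?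

We need a convention before we write anything down. Here the level is ωB97M-V/def2-TZVP//B3LYP-D3(BJ)/ma-def2-SVP (with p functions on hydrogen) in a conductor-like polarizable continuum model of water, energies are told in electronic energy and a barrier is measured from the reactant at its lowest located minimum, save where something else is named; the geometries were optimised in that medium too.

For this saddle point, the calculation gives a 23.5 kcal/mol barrier at ωB97M-V/def2-TZVP//B3LYP-D3(BJ)/ma-def2-SVP (with p functions on hydrogen) in a conductor-like polarizable continuum model of water, in electronic energy, above the reactant at its lowest located minimum.

Now we go through the kinds of energy, one at a time. Zero-point energy is the vibrational energy that a molecule retains even in its lowest vibrational state. With that term included, we write a 21.6 kcal/mol barrier at ωB97M-V/def2-TZVP//B3LYP-D3(BJ)/ma-def2-SVP (with p functions on hydrogen) in a conductor-like polarizable continuum model of water, in electronic energy with zero-point energy, above the reactant at its lowest located minimum. We can put the same question to the functional used for the geometries. Going from electronic energy to electronic energy with zero-point energy at B3LYP-D3(BJ)/ma-def2-SVP (with p functions on hydrogen) in a conductor-like polarizable continuum model of water lowers the barrier, counted from the reactant at its lowest located minimum, by 1.9 kcal/mol.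

Enthalpy comes next, with a 22.0 kcal/mol barrier at ωB97M-V/def2-TZVP//B3LYP-D3(BJ)/ma-def2-SVP (with p functions on hydrogen) in a conductor-like polarizable continuum model of water, in enthalpy, above the reactant at its lowest located minimum. Turning to free energy, we have a 20.0 kcal/mol barrier at ωB97M-V/def2-TZVP//B3LYP-D3(BJ)/ma-def2-SVP (with p functions on hydrogen) in a conductor-like polarizable continuum model of water, in free energy (harmonic, 1 atm), above the reactant at its lowest located minimum. Then we take up the treatment of the low modes, and the board reads a 20.6 kcal/mol barrier at ωB97M-V/def2-TZVP//B3LYP-D3(BJ)/ma-def2-SVP (with p functions on hydrogen) in a conductor-like polarizable continuum model of water, in free energy (low modes after Grimme, 1 atm), above the reactant at its lowest located minimum.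

The standard state is the last thing to change on this list. The harmonic treatment now gives a 20.0 kcal/mol barrier at ωB97M-V/def2-TZVP//B3LYP-D3(BJ)/ma-def2-SVP (with p functions on hydrogen) in a conductor-like polarizable continuum model of water, in free energy (harmonic, 1 M), above the reactant at its lowest located minimum. With the low modes after Grimme, we arrive at a 20.6 kcal/mol barrier at ωB97M-V/def2-TZVP//B3LYP-D3(BJ)/ma-def2-SVP (with p functions on hydrogen) in a conductor-like polarizable continuum model of water, in free energy (low modes after Grimme, 1 M), above the reactant at its lowest located minimum.

Where does the count begin? So far every barrier has started from the reactant at its lowest located minimum. The path has a minimum at its reactant end as well, and that is a starting point of its own. Counting from there, in electronic energy, we find a 22.6 kcal/mol barrier at ωB97M-V/def2-TZVP//B3LYP-D3(BJ)/ma-def2-SVP (with p functions on hydrogen) in a conductor-like polarizable continuum model of water, in electronic energy, above the minimum at the reactant end of the path.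

Where does the step lead?

The path has a reaction energy of -49.2 kcal/mol at B3LYP-D3(BJ)/ma-def2-SVP (with p functions on hydrogen) in a conductor-like polarizable continuum model of water, in electronic energy, between the minima at the two ends of the path.

The step has a reaction energy of -41.6 kcal/mol at ωB97M-V/def2-TZVP//B3LYP-D3(BJ)/ma-def2-SVP (with p functions on hydrogen) in a conductor-like polarizable continuum model of water, in electronic energy, between the minima at the two ends of the path.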